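Which bonds must be made and broken in `O=[N+]([O-])c1cccc(C[S:4][O:3][CH2:6][C:8]#[CH:9])c1>>O=[N+]([O-])c1cccc(C[S@:4]([CH:9]=[C:8]=[CH2:6])=[O:3])c1`, what is each molecule on its side of the arrow, and what sits at the reacting atoms?

C9-S4 has to form and C6-O3 has to break. The step drawn here, read from left to right, is a [2,3]-sigmatropic rearrangement of a propargylic sulfenate to an allenyl sulfoxide.

The reactant is built on a benzene ring with two substituents meta to each other: a nitro group and a benzylic methylene carbon bonded to S4. S4 is divalent in the drawing, with that benzylic methylene on one side and O3 on the other. O3 is bonded to C6, a methylene carbon, and C6 is bonded to C8. C8 and C9 make up a terminal alkyne, with C9 carrying one hydrogen. The atoms S4, O3, C6, C8 and C9 make an open chain, and the bond from C9 to S4 joins its two ends, giving the ring of five reacting atoms.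

The product is a sulfoxide with S4 bonded to three groups: the benzylic methylene, O3 and C9. O3-S4 rises to a double bond, and O3 is a terminal oxygen with no carbon partner. In the product C9 carries one hydrogen, S4 and C8. C9-C8 is drawn triple in the reactant and double in the product. C8-C6 rises to a double bond. C8 is the central carbon of the allene, with a double bond on each side and no hydrogen, and C6 is the allene's terminal methylene. The product drawing marks S4 as a stereocentre with a defined configuration. The reactant drawing carries no such mark.

By reaction energy is meant the difference between the reactant and the product, each at its lowest located minimum; all energies are electronic energies in the gas phase; the geometries come from B3LYP-D3(BJ)/def2-SVP and stay the same at both levels. At B3LYP-D3(BJ)/def2-SVP this step's reaction energy is 2.4 kcal/mol; at ωB97M-V/def2-TZVP it is -4.8 kcal/mol, a shift of -7.2 kcal/mol; the reaction energy's sign turns between the two levels. Over 89 counted steps of this class, the shift has its median at -7.8 kcal/mol; -9.2 kcal/mol to -6.7 kcal/mol holds eight of ten; this step is among those counted and lies inside that span. On a further step of the class, the estimate of the reaction energy at ωB97M-V/def2-TZVP is the value at B3LYP-D3(BJ)/def2-SVP less 7.8 kcal/mol, with a margin of 1.4 kcal/mol, as far as that span reaches from the median; the margin tells how well the one level can stand in for the other in this class, not how accurate either is. This step by the rule: 2.4 kcal/mol less 7.8 kcal/mol comes to -5.4 kcal/mol, against -4.8 kcal/mol at ωB97M-V/def2-TZVP; the difference, 0.6 kcal/mol, is inside the margin.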